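`N#CC[C:8]1=[CH:6][CH2:2][N:9]=[N:3][C@H:5]1c1ccccc1`

A phenyl group sits on C5 and a cyanomethyl group on its ring neighbour C8 in the reaction as drawn: `N#CC[C:8]1=[CH:6][CH2:2][N:9]=[N:3][C@H:5]1c1ccccc1>>N#CC/[C:8]([CH:6]=[CH2:2])=[CH:5]\c1ccccc1.[N:9]#[N:3]`. As drawn, from left to right, this step is a retro-Diels-Alder loss of dinitrogen from a 3,6-dihydropyridazine to a diene.

What is the molecule on the left? It holds one six-membered ring of four carbons and two nitrogens. C8 is doubly bonded to C6, which carries one hydrogen. C6 is bonded to C2, a methylene carbon, and C2 is bonded to N9. N9 is doubly bonded to N3, N3 is bonded to C5, and C5, which also carries one hydrogen, is bonded to C8.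

What stands on the right? There are two molecules. One is dinitrogen, made up of N3 and N9. The other is the diene, an open chain running from C2 through C6 and C8 to C5, with a terminal methylene carbon at C2 and the phenyl-bearing carbon C5 at the far end.

Which bonds are gone? C2-N9 breaks, and C5-N3 breaks. These two bonds are the links between the nitrogen pair and the carbon chain.

Which bonds are new in kind on the product side? N3-N9 rises to a triple bond. C2-C6 rises to a double bond. C8-C5 rises to a double bond. C6-C8 drops to a single bond.

What does this make of the reacting carbons? C2 keeps its two hydrogens as the end of the diene. C5, a stereocentre in the ring, is a doubly bonded carbon in the diene.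

Each reaction energy is taken between the separate, relaxed molecules of the two sides; one set of geometries, optimised at B3LYP-D3(BJ)/def2-SVP, serves both levels; electronic energies in the gas phase are used throughout. This step's reaction energy reads -33.9 kcal/mol at B3LYP-D3(BJ)/def2-SVP and -37.8 kcal/mol at ωB97M-V/def2-TZVP: a shift of -3.9 kcal/mol. Over 345 counted steps of this class, shifts run from -6.5 kcal/mol to -3.4 kcal/mol in eight cases of ten, with a median of -5.0 kcal/mol; this step is among those counted and lies inside that span. On a further step of the class, its reaction energy at B3LYP-D3(BJ)/def2-SVP less 5.0 kcal/mol stands for the one at ωB97M-V/def2-TZVP, give or take 1.6 kcal/mol, as far as that span reaches from the median; the margin tells how well the one level can stand in for the other in this class, not how accurate either is. This step by the rule: -33.9 kcal/mol less 5.0 kcal/mol comes to -38.9 kcal/mol, against -37.8 kcal/mol at ωB97M-V/def2-TZVP, 1.1 kcal/mol away, inside the margin.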